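Which bonds change in this step, what barrier does it have in two kinds of calculation, where does it stand among the steps of its class, and what is to be allowed for on a next step of that class? As drawn, `O=C(C(F)(F)F)[C:13]1=[CH:11][CH:12]=[CH:6][CH2:5][CH2:1]1.[CH2:3]=[CH2:7]>>O=C(C(F)(F)F)[c:13]1[cH:11][cH:12][cH:6][cH:5][cH:1]1.[CH3:3][CH3:7]` has a trifluoroacetyl group on ring atom C13, next to the reacting carbon C1, while the other reacting ring carbon, C5, has C6 as its neighbour, and ethene carries hydrogens alone on C3 and C7.

The step drawn here, read from left to right, is a transfer of two hydrogens from a dihydroarene to an alkene, drawn as one step.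

The dihydroarene `O=C([C:13]1=[CH:11][CH:12]=[CH:6][CH2:5][CH2:1]1)C(F)(F)F` is a six-membered carbon ring with double bonds between C13 and C11 and between C12 and C6, and these two are linked through the single bond C11-C12. C1 and C5 are the two methylene carbons of the ring, bonded to each other. Each holds one of the hydrogens that are transferred: H1 on C1, H5 on C5. The ketone carbon on C13 bears its oxygen and the trifluoromethyl group. The alkene `[CH2:3]=[CH2:7]` has the double bond C3-C7 between two methylene ends.

Two bonds to hydrogen break and two form. H5-C5 breaks and H5-C3 forms; C1-H1 breaks and H1-C7 forms. C3-C7 drops to a single bond. In the ring, C5-C1, C5-C6, C1-C13 and C11-C12 gain double-bond character, and C13-C11 and C12-C6 give up double-bond character. New on the right is the benzene ring of `O=C([c:13]1[cH:11][cH:12][cH:6][cH:5][cH:1]1)C(F)(F)F`, in which C1 and C5 each bear one hydrogen and C13 bears the trifluoroacetyl group, beside ethane `[CH3:3][CH3:7]`, whose C3 and C7 each bear three hydrogens.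

Both barriers are electronic energies in the gas phase, counted from the separated molecules, on geometries from B3LYP-D3(BJ)/def2-SVP. At M06-2X/def2-TZVP this step's barrier is 31.6 kcal/mol, at ωB97M-V/def2-TZVP 33.3 kcal/mol: a move by +1.7 kcal/mol. The class's own record, 32 steps computed alike: a median move of +1.3 kcal/mol, eight of ten from +0.9 kcal/mol to +1.7 kcal/mol: this step lies at the upper edge of that span. A next step of this class computed alike: its barrier at M06-2X/def2-TZVP plus the class's median, give or take 0.4 kcal/mol, is what to expect at ωB97M-V/def2-TZVP: it held in eight of ten or more of these steps. For this step the sum is 32.9 kcal/mol and the barrier at ωB97M-V/def2-TZVP 33.3 kcal/mol: 0.4 kcal/mol apart, within the allowance; with nothing added the two barriers lie 1.7 kcal/mol apart; this step is itself among the 32 steps counted.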